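Which bonds have to be made and broken in the step `CC(C)(C)[C:8]1=[CH:7][CH2:9]C[CH2:1]1>>CC(C)(C)[C:8]1=[CH:1]C[CH:9]=[CH:7]1.[H][H]`, and which molecules stand on its two sides?

The step drawn here, read from left to right, is a loss of dihydrogen from a five-membered ring (a 1,4-elimination across the ring).

The bond H9-H1 has to be made, and the bonds H9-C9 and C1-H1 have to be broken. H9 and H1 end up as the dihydrogen molecule `[H][H]` on the product side. The reactant `CC(C)(C)[C:8]1=[CH:7][CH2:9]C[CH2:1]1` is a cyclopentene with a tert-butyl group on C8, at one end of its ring double bond C7-C8. The other product, `CC(C)(C)[C:8]1=[CH:1]C[CH:9]=[CH:7]1`, is a cyclopentadiene with two ring double bonds. C9-C7 rises to a double bond and C8-C1 rises to a double bond, while C7-C8 drops to a single bond. C9 carries two hydrogens in the reactant, H9 among them, and one in the product. C1 likewise carries two in the reactant, H1 among them, and one in the product. The double bond C8-C1 has the tert-butyl group at its C8 end, while C9-C7 has a hydrogen on each of its two carbons.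

Both reaction energies are differences between the separate, relaxed molecules of the two sides, product side less reactant side; everything here is at B3LYP-D3(BJ)/def2-SVP in the gas phase, the geometries and harmonic frequencies too; in this class one molecule becomes two; free energies are for ideal gases at 298.15 K, each species at 1 atm. For this step the calculation gives a reaction energy of 32.4 kcal/mol in electronic energy and of 16.6 kcal/mol in free energy: its correction is -15.8 kcal/mol. -8.6 kcal/mol is the entropy term by itself: splitting one molecule into two trades vibration for translation and rotation; the remaining -7.2 kcal/mol of the correction comes from zero-point energy and thermal enthalpy. Over all 8,144 computed steps in which one molecule becomes two, whatever their class, none larger than 24 non-hydrogen atoms, the corrections have their median at -15.1 kcal/mol; -17.1 kcal/mol to -13.3 kcal/mol holds four in five; for a similar step of a class not counted here: take 15.1 kcal/mol off its electronic reaction energy; margin 2.0 kcal/mol. That margin comes from the steps counted, most of which lose a small molecule, and does not hold for every class: many steps that split a molecule take off about 18 kcal/mol. Narrowed to this class (210 counted steps) the median correction is -14.7 kcal/mol and four in five fall between -15.8 kcal/mol and -14.0 kcal/mol; this step lies at the lower end of that range. The class's rule gives a further step's reaction energy in free energy as its electronic reaction energy less 14.7 kcal/mol, give or take 1.1 kcal/mol, as far as that range reaches from the median; what the margin covers is the correction's spread, not the error of a reaction energy. On this step the coarser rule gives 17.3 kcal/mol against 16.6 kcal/mol computed: 0.7 kcal/mol apart, inside the coarser rule's margin of 2.0 kcal/mol. By the class's median, 32.4 kcal/mol less 14.7 kcal/mol, the estimate for this step is 17.7 kcal/mol: a gap of 1.1 kcal/mol to the computed 16.6 kcal/mol, inside the class's margin of 1.1 kcal/mol; here the coarser rule comes nearer.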